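Which bonds have to be made and broken in `CC(C)(C)[C@H:7]1[CH2:4][C:9](C(F)(F)F)=[N:2]1>>CC(C)(C)/[CH:7]=[N:2]/[C:9](C(F)(F)F)=[CH2:4]`? C4-C7 breaks. C4-C9 rises to a double bond, N2-C7 rises to a double bond, and C9-N2 drops to a single bond. Take that on trust from nobody: walk round the structures and check it.

The reactant `CC(C)(C)[C@H:7]1[CH2:4][C:9](C(F)(F)F)=[N:2]1` is a four-membered ring. C7 carries the tert-butyl group and one hydrogen, and it is bonded to C4 and N2. C4 is a methylene carbon that links C7 to C9. C9 carries the trifluoromethyl group and stands double-bonded to N2. In the product `CC(C)(C)/[CH:7]=[N:2]/[C:9](C(F)(F)F)=[CH2:4]` the ring is gone. C4 is now a terminal methylene carbon, double-bonded to C9. C9 still carries the trifluoromethyl group and is singly bonded to N2. N2 is double-bonded to C7, and C7 still carries the tert-butyl group. C7 is drawn as a stereocentre in the reactant and as a doubly bonded carbon in the product.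

As drawn, from left to right, this step is a four-electron ring opening of a 1-azetine.

The drawing shows the two ends and nothing of what lies between them. The path has to be followed from the reactant end. Barriers are counted from the minimum at the reactant end of the path; unless something else is named they are given in electronic energy, in the gas phase, at B3LYP-D3(BJ)/def2-SVP. Bond orders are Wiberg bond orders in the IAO basis. Along the path the bonds change in one stage.

Where does the transition state lie? The transition state lies at 37% of the stretch of the path in which the bonds change. How high is the climb over which C4-C7 breaks? The calculation finds a barrier in electronic energy above the minimum at the reactant end of the path at B3LYP-D3(BJ)/def2-SVP in the gas phase that comes to 31.0 kcal/mol. Beside it stands a barrier in electronic energy above the minimum at the reactant end of the path at ωB97M-V/def2-TZVP//B3LYP-D3(BJ)/def2-SVP in the gas phase that comes to 33.9 kcal/mol. How far has the bond change come at that transition state? Judged by how far the bond change has come at the transition state, 44% (under 40% early, over 60% late), the transition state is central; the per cent of the stretch says where it lies on the way, which is another measure.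

How long is C4-C7 at that same point, and what bond order does it keep? 37% into the stretch of the path in which the bonds change, the electronic energy at B3LYP-D3(BJ)/def2-SVP in the gas phase stands at 31.0 kcal/mol above the minimum at the reactant end of the path; C4-C7 is 2.11 Å long (bond order 0.57). Stay with C4-C7, the bond that breaks. Where does C4-C7 reach half of its change? C4-C7 reaches half of its change at 40% of the stretch of the path in which the bonds change. What of C4-C7 further along the stretch? 51% into the stretch of the path in which the bonds change, the electronic energy at B3LYP-D3(BJ)/def2-SVP in the gas phase stands at 27.4 kcal/mol above the minimum at the reactant end of the path; C4-C7 is 2.24 Å long (bond order 0.35). And how much of C4-C7 is left near the close of the stretch? 97% into that stretch the energy stands at 8.9 kcal/mol; C4-C7 is 2.58 Å long (bond order 0.11). The point at 97% of that stretch is not the path's end: its energy stands 18.5 kcal/mol above the minimum at the product end of the path. The step as a whole comes out with a -9.6 kcal/mol reaction energy in electronic energy between the minima at the two ends of the path at B3LYP-D3(BJ)/def2-SVP in the gas phase.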